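Bonds to make and break, by label, in `Clc1ccc[n:3]c1.C[C:8](=[O:7])[O:5][OH:9]>>Clc1ccc[n+:3]([O-:9])c1.C[C:8]([OH:7])=[O:5]`: N3-O9 and H9-O7 are made, O9-H9 and O9-O5 are broken.

As drawn, from left to right, this step is an oxidation of a pyridine at nitrogen to its N-oxide by a peracid.

The ring partner is a six-membered pyridine ring with N3 as its one nitrogen. N3 has two ring carbons as its neighbours and carries no formal charge. Chlorine stands on a ring carbon two bonds away from N3. The other molecule is the peracid: C8 bears a methyl group, a double bond to O7 and a single bond to O5, and O5 continues to O9, which carries H9. O9 passes to the ring nitrogen, and H9 ends on O7. Around C8, C8-O7 drops to a single bond and O5-C8 rises to a double bond. New in the products: N3 bears O9, with a formal plus charge on N3 and a formal minus charge on O9, and the second product is acetic acid, with the former H9 on O7 and O5 as its carbonyl oxygen.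

Electronic energies in the gas phase, barriers from the separated molecules; both levels on geometries from B3LYP-D3(BJ)/def2-SVP. This step's barrier reads 17.1 kcal/mol at B3LYP/def2-SVP and 14.3 kcal/mol at B3LYP-D3(BJ)/def2-SVP, a move by -2.8 kcal/mol. The median move among 58 steps of its class computed alike is -2.9 kcal/mol; eight of ten are found in the span from -5.2 kcal/mol to -2.7 kcal/mol: this step lies inside that span. For a next step of this class computed alike: add the class's median to the barrier at B3LYP/def2-SVP and allow for 2.3 kcal/mol: in eight of ten or more of these steps the sum lay that near the barrier at B3LYP-D3(BJ)/def2-SVP. By themselves this step's two barriers differ by 2.8 kcal/mol; once the median is added the distance is 0.1 kcal/mol (the sum: 14.2 kcal/mol): within the allowance. This step is itself among the 58 steps counted.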